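The forecaster could see the drawn structures, the list of bonds that change, the boat shape of the path and the kind of barrier asked for. It saw no length, no bond order and no energy. The starting material is `C1CCN([C:3]([CH2:5][CH2:9][CH:4]=[CH2:6])=[CH2:8])C1`, and the step as drawn is `C1CCN([C:3]([CH2:5][CH2:9][CH:4]=[CH2:6])=[CH2:8])C1>>C1CCN([C:3](=[CH2:5])[CH2:8][CH2:6][CH:4]=[CH2:9])C1`.

What do the drawings alone say? Six carbon atoms take part: C8, C3, C5, C9, C4 and C6. C6-C8 forms and C9-C5 breaks. C5-C3 rises to a double bond, and so does C4-C9. C3-C8 drops to a single bond, and C6-C4 does likewise. The pyrrolidine nitrogen sits on C3 on both sides of the arrow, and the product `C=CCCC(=C)N1CCCC1` is the same molecule as the reactant with its labels exchanged.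

Where on the path would the saddle point lie? The forecaster reasoned that a step which gives back its own starting material should be thermoneutral. It reasoned that such a step should have its transition state in the middle of the path, with the forming and the breaking bond of equal length.

How long would the two partial bonds be? The forecaster thought that the amino group on C3 would draw the ends of the two three-carbon fragments close to each other. It expected the boat arrangement to push the array outward again, and it expected the partial bonds to be somewhat stretched by that.

How high would the barrier be? The forecaster argued that the amino group should bring the barrier down. It expected the boat, with its two fragments eclipsed, to cost something on top of that. Its guessed barrier was meant to weigh the one effect against the other.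

Now the optimised saddle point, whose reacting atoms form a ring of six atoms in a boat, with a single imaginary frequency of 503i cm-1. The new bond comes out as C6-C8 measuring 2.10 Å at the transition state. On this distance, the forecast of 2.10 Å for C6-C8 came out exactly right, which counts as a hit.

The bond that is given up shows C9-C5 measuring 2.10 Å, against C9-C5 measuring 1.55 Å at the reactant end of the path. The blind forecast of 2.10 Å for C9-C5 at the transition state came out exactly right, which counts as a hit.

How far have the two bonds come? A word on terms is needed here: by bond order is meant the Wiberg bond order in the IAO basis, by charge the IAO charge, at B3LYP-D3(BJ)/def2-SVP. The saddle point has a bond order of 0.49 for C6-C8 at the transition state and a bond order of 0.49 for C9-C5. In the calculation, on average the two forming and breaking bonds stand at 50% of their change in bond order. As for the place of the saddle point on the path, the blind forecast that the transition state would be central holds: the saddle point is central.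

There remains the height of the climb. The convention comes before the number: energies are given in free energy (low modes after Grimme, 1 M) at ωB97M-V/def2-TZVP//B3LYP-D3(BJ)/def2-SVP in the gas phase, unless something else is named, and a barrier is counted from the reactant at its lowest located minimum. The two sides of the arrow are separated by a reaction energy of 0.0 kcal/mol in free energy (low modes after Grimme, 1 M) between the separate, relaxed molecules of the two sides at ωB97M-V/def2-TZVP//B3LYP-D3(BJ)/def2-SVP in the gas phase. Across the functionals and basis sets tried, the barrier in free energy (low modes after Grimme, 1 M) above the reactant at its lowest located minimum in the gas phase, always with the saddle point and the minima on both sides as optimised at B3LYP-D3(BJ)/def2-SVP, comes to 36.3 kcal/mol at B3LYP-D3(BJ)/def2-SVP, 36.3 kcal/mol at B3LYP-D3(BJ)/6-31G(d), 35.9 kcal/mol at B3LYP-D3(BJ)/def2-TZVP, 39.3 kcal/mol at M06-2X/6-311+G(d,p) and 41.6 kcal/mol at ωB97M-V/def2-TZVP. For the barrier, the blind forecast of 33.0 kcal/mol for the barrier in free energy (low modes after Grimme, 1 M) above the reactant at its lowest located minimum at ωB97M-V/def2-TZVP//B3LYP-D3(BJ)/def2-SVP in the gas phase came out 8.6 kcal/mol too low.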